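`COC[n:4]1[n:8][c:5](-c2ccccc2)[o:1][c:3]1=O`

A methoxymethyl group sits on N4, a phenyl group on C5 and an exocyclic carbonyl oxygen on C3 of the five-membered ring in `COC[n:4]1[n:8][c:5](-c2ccccc2)[o:1][c:3]1=O`. The reaction as drawn is `COC[n:4]1[n:8][c:5](-c2ccccc2)[o:1][c:3]1=O>>COC[N-:4][N+:8]#[C:5]c1ccccc1.O=[C:3]=[O:1]`. As drawn, from left to right, this step is a loss of carbon dioxide from a 1,3,4-oxadiazol-2(3H)-one to a nitrile imine. The ring runs O1, C3, N4, N8, C5 and back to O1, with O1 as its one oxygen atom and N4 and N8 as an adjacent pair of nitrogen atoms. C3 lies between O1 and N4 and carries the carbonyl oxygen, so all three of its neighbours are heteroatoms. C5 lies between O1 and N8 and bears the phenyl group. N4 bears the methoxymethyl group through its methylene carbon. N8 carries no substituent, and its two neighbours are N4 and C5. Two ring bonds break in this step: C5-O1 and N4-C3. These two bonds flank C3-O1, so cutting both divides the ring into a two-atom fragment, C3 and O1, and a three-atom fragment, N4, N8 and C5. The two-atom fragment departs with the carbonyl oxygen as `O=[C:3]=[O:1]`, in which C3-O1 rises to a double bond and C3 bears two doubly bonded oxygen atoms. In the other product, `COC[N-:4][N+:8]#[C:5]c1ccccc1`, C5-N8 rises to a triple bond, N8 carries a formal positive charge and N4 a formal negative charge, with the methoxymethyl group still on N4 and the phenyl group still on C5. The geometries come from B3LYP-D3(BJ)/def2-SVP; the barriers, electronic energies in the gas phase, count from the reactant at its lowest located minimum. This step's barrier is 52.2 kcal/mol at B3LYP-D3(BJ)/def2-SVP and 49.3 kcal/mol at B3LYP-D3(BJ)/def2-TZVP: it moves by -2.9 kcal/mol. That move has a median of -2.7 kcal/mol in its class (83 steps computed alike) and runs from -3.3 kcal/mol to -2.5 kcal/mol in eight of ten: this step lies inside that span. A next step of this class computed alike: its barrier at B3LYP-D3(BJ)/def2-SVP plus the class's median, give or take 0.6 kcal/mol, is what to expect at B3LYP-D3(BJ)/def2-TZVP: it held in eight of ten or more of these steps. For this step too the sum came within the allowance: 49.5 kcal/mol, 0.2 kcal/mol from its barrier at B3LYP-D3(BJ)/def2-TZVP; without the median added the miss is 2.9 kcal/mol; this step is itself among the 83 steps counted. This step's barrier is better taken from ωB97M-V/def2-TZVP, which on the same geometries gives 57.8 kcal/mol.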